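Which way round does the nitrone add to the alkyne, and how high is the barrier each way?

Let us begin with what the drawing tells us. In `CC/[CH:9]=[N+:3](/C)[O-:7]`, C9 carries an ethyl group and a hydrogen and is double-bonded to N3, while N3 carries a methyl group and O7; N3 bears the formal plus charge and O7 the formal minus charge. In `C[C:4]#[C:1]C(F)(F)F`, the triple bond joins C4, which bears a methyl group, to C1, which bears the trifluoromethyl group. The reacting ends on one side are C9 and O7, and on the other side C4 and C1.

Two ends can meet two carbons in two ways, and that is the whole fork. Path 1 is `CC/[CH:9]=[N+:3](/C)[O-:7].C[C:4]#[C:1]C(F)(F)F>>CC[C@@H:9]1[N:3](C)[O:7][C:1](C(F)(F)F)=[C:4]1C`: C9-C4 forms and O7-C1 forms, and the product is `CC[C@H]1C(C)=C(C(F)(F)F)ON1C`. Path 2 is `CC/[CH:9]=[N+:3](/C)[O-:7].C[C:4]#[C:1]C(F)(F)F>>CC[C@@H:9]1[N:3](C)[O:7][C:4](C)=[C:1]1C(F)(F)F`: C9-C1 forms and O7-C4 forms, and the product is `CC[C@H:9]1[C:1](C(F)(F)F)=[C:4](C)[O:7][N:3]1C`. Look at where the groups end up. In path 1 the methyl group stands on the carbon bonded to C9 and the trifluoromethyl group on the carbon bonded to O7; in path 2 those two places are swapped. On either path C9-N3 drops to a single bond and C4-C1 drops to a double bond. Each product is a five-membered ring of C9, N3, O7, C1 and C4.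

Before any calculation, what might one expect from these structures? The forecaster reasoned that the trifluoromethyl group would make C1 the more electron-poor carbon and the better site for O7 to approach; that is probably mistaken, as this group usually makes the far carbon, here C4, the more electron-poor one. On the same premise, the forecaster thought that the methyl-bearing C4 would be better suited to meet the electrophilic C9. That would be the pairing of path 1. The forecaster expected that path 2 would force the trifluoromethyl group and the ethyl group on C9 toward each other. The forecaster expected that path 1 would have the lower barrier, and it guessed a size for the gap as well.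

Unless something else is named, barriers are counted from the separated molecules and given in electronic energy, in the gas phase, at ωB97M-V/def2-TZVP//B3LYP-D3(BJ)/def2-SVP. The blind forecast that path 1 would have the lower barrier does not hold: the barrier in electronic energy above the separated molecules at ωB97M-V/def2-TZVP//B3LYP-D3(BJ)/def2-SVP in the gas phase on path 1, 12.8 kcal/mol, is higher than that on path 2, 8.1 kcal/mol. On the size of that gap, the blind forecast of 2.5 kcal/mol for the gap by which path 1 would lie below the other, both barriers taken in electronic energy above the separated molecules at ωB97M-V/def2-TZVP//B3LYP-D3(BJ)/def2-SVP in the gas phase, came out 7.2 kcal/mol too large.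

Now walk each path to its transition state. On both paths the reacting atoms form a ring of five atoms there. Path 1 reaches its saddle point with 2.23 Å for C9-C4 and 2.09 Å for O7-C1 at the transition state of path 1. Path 2 reaches its own with 2.23 Å for C9-C1 and 2.12 Å for O7-C4 at the transition state of path 2.

With both saddle points in view, the two barriers can be set side by side: the barrier in electronic energy above the separated molecules at ωB97M-V/def2-TZVP//B3LYP-D3(BJ)/def2-SVP in the gas phase of path 2 lies 4.7 kcal/mol below that of path 1. In the calculation, path 2 is favoured over path 1, of the paths computed.

How far have the bonds come at those two points? By bond order is meant the Wiberg bond order in the IAO basis, at B3LYP-D3(BJ)/def2-SVP. The transition state is early in both paths. On that scale, the two paths are about the same in the mean share of their change in bond order that the two forming bonds have made and the synchronicity, all at the transition state.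

What of the two products? The reaction energy in electronic energy between the separate, relaxed molecules of the two sides at ωB97M-V/def2-TZVP//B3LYP-D3(BJ)/def2-SVP in the gas phase on path 1, -49.3 kcal/mol, is higher than that on path 2, -56.9 kcal/mol.

The geometries themselves came from a second method, and there the barrier in electronic energy above the separated molecules at B3LYP-D3(BJ)/def2-SVP in the gas phase on path 1, 8.3 kcal/mol, is higher than that on path 2, 3.2 kcal/mol.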